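`COc1cccc([C:4]2=[C:8](Cl)[CH2:2][O:9][C:5](=O)[CH2:7]2)c1`

Start with the ring as drawn. It has six members: C4, C8, C2, O9, C5 and C7. C4 carries an aryl group with a methoxy group in the meta position, and C8 carries a chlorine atom; these two carbons share the ring's double bond. C2 is a methylene group between C8 and the ring oxygen O9. C5 is the carbonyl carbon of the ester group, and C7 is a second methylene group, between C5 and C4.

The reaction as drawn is `COc1cccc([C:4]2=[C:8](Cl)[CH2:2][O:9][C:5](=O)[CH2:7]2)c1>>COc1cccc([C:4]([C:8](Cl)=[CH2:2])=[CH2:7])c1.O=[C:5]=[O:9]`.

As drawn, from left to right, this step is a retro-hetero-Diels-Alder loss of carbon dioxide from a 3,6-dihydro-2-pyranone to a diene.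

C7-C5 and C2-O9 break, and carbon dioxide leaves. In the drawing, C7-C4 rises to a double bond, C8-C2 rises to a double bond, O9-C5 rises to a double bond, and C4-C8 drops to a single bond. How high is the saddle point between these two ends, and what happens to that height when the kind of energy, the level or the medium is changed?

The height needs a convention. What follows is electronic energy at ωB97M-V/def2-TZVP on geometries from B3LYP-D3(BJ)/def2-SVP in the gas phase wherever nothing else is named, with each barrier counted from the reactant at its lowest located minimum. On that footing, the calculation gives a 45.4 kcal/mol barrier in electronic energy above the reactant at its lowest located minimum at ωB97M-V/def2-TZVP//B3LYP-D3(BJ)/def2-SVP in the gas phase.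

What does each kind of energy make of this saddle point? Adding the zero-point term yields a 42.9 kcal/mol barrier in electronic energy with zero-point energy above the reactant at its lowest located minimum at ωB97M-V/def2-TZVP//B3LYP-D3(BJ)/def2-SVP in the gas phase. Enthalpy comes next, with a 42.9 kcal/mol barrier in enthalpy above the reactant at its lowest located minimum at ωB97M-V/def2-TZVP//B3LYP-D3(BJ)/def2-SVP in the gas phase.

The free energy of activation is the difference in Gibbs free energy between the saddle point and the starting minimum, the quantity that enters a rate constant in transition state theory.

The harmonic treatment gives a 43.5 kcal/mol barrier in free energy (harmonic, 1 atm) above the reactant at its lowest located minimum at ωB97M-V/def2-TZVP//B3LYP-D3(BJ)/def2-SVP in the gas phase. With the other standard state, the step has a 43.5 kcal/mol barrier in free energy (harmonic, 1 M) above the reactant at its lowest located minimum at ωB97M-V/def2-TZVP//B3LYP-D3(BJ)/def2-SVP in the gas phase. The treatment of the low modes then brings a 43.2 kcal/mol barrier in free energy (low modes after Grimme, 1 atm) above the reactant at its lowest located minimum at ωB97M-V/def2-TZVP//B3LYP-D3(BJ)/def2-SVP in the gas phase. Both choices applied at once yield a 43.2 kcal/mol barrier in free energy (low modes after Grimme, 1 M) above the reactant at its lowest located minimum at ωB97M-V/def2-TZVP//B3LYP-D3(BJ)/def2-SVP in the gas phase.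

What happens when the geometries stay fixed and only the level of theory is exchanged? With the saddle point and the minima on both sides kept as optimised at B3LYP-D3(BJ)/def2-SVP, the barrier in electronic energy above the reactant at its lowest located minimum in the gas phase comes to 39.2 kcal/mol at B3LYP-D3(BJ)/def2-SVP, 36.4 kcal/mol at B3LYP-D3(BJ)/def2-TZVP, 48.6 kcal/mol at M06-2X/6-31G(d) and 45.4 kcal/mol at ωB97M-V/def2-TZVP. Set against the level of the geometries, going from B3LYP-D3(BJ)/def2-SVP to B3LYP-D3(BJ)/def2-TZVP//B3LYP-D3(BJ)/def2-SVP, in electronic energy in the gas phase, lowers the barrier, counted from the reactant at its lowest located minimum, by 2.8 kcal/mol. In the second comparison, going from B3LYP-D3(BJ)/def2-SVP to M06-2X/6-31G(d)//B3LYP-D3(BJ)/def2-SVP, in electronic energy in the gas phase, raises the barrier, counted from the reactant at its lowest located minimum, by 9.4 kcal/mol.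

How far does a surrounding continuum move the saddle point? For the first solvent, going from the gas phase to a conductor-like polarizable continuum model of acetonitrile at B3LYP-D3(BJ)/def2-SVP, in electronic energy, lowers the barrier, counted from the reactant at its lowest located minimum, by 2.3 kcal/mol, while going from the gas phase to the SMD (solvation model based on density) continuum model of acetonitrile at B3LYP-D3(BJ)/def2-SVP, in electronic energy, lowers the barrier, counted from the reactant at its lowest located minimum, by 1.5 kcal/mol. For the second solvent, going from the gas phase to a conductor-like polarizable continuum model of toluene at B3LYP-D3(BJ)/def2-SVP, in electronic energy, lowers the barrier, counted from the reactant at its lowest located minimum, by 1.2 kcal/mol, while going from the gas phase to the SMD (solvation model based on density) continuum model of toluene at B3LYP-D3(BJ)/def2-SVP, in electronic energy, moves the barrier, counted from the reactant at its lowest located minimum, by 0.4 kcal/mol, which counts as about the same.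

Where does the step lead, once the diene and carbon dioxide stand apart?

The step has a reaction energy of -1.5 kcal/mol in electronic energy between the minima at the two ends of the path at ωB97M-V/def2-TZVP//B3LYP-D3(BJ)/def2-SVP in the gas phase.

The path shows a reaction energy of -1.6 kcal/mol in electronic energy between the minima at the two ends of the path at B3LYP-D3(BJ)/def2-SVP in the gas phase.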